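From `C[C:3](=[CH2:7])[O:9][CH2:5][C:8]#[C:1]c1ccccc1Cl>>C[C:3]([CH2:7][C:1](c1ccccc1Cl)=[C:8]=[CH2:5])=[O:9]` alone the forecaster reasoned that one cyclic shift of bonds would carry the ether into the ketone and the alkyne into the allene. The step drawn here, read from left to right, is a propargyl Claisen-type [3,3]-sigmatropic rearrangement to an allene.

What can be read off the drawing before anything is assumed? C3 carries a methyl group, stands double-bonded to C7 and is single-bonded to O9. O9 is joined to C5, C5 to C8, and C8 is triply bonded to C1, which bears a benzene ring with chlorine ortho to the point of attachment. On the right-hand side C7-C1 forms and O9-C5 breaks. C3-O9 rises to a double bond, C7-C3 drops to a single bond, and C1, C8 and C5 end as an allene. The reacting atoms C7, C3, O9, C5, C8 and C1 form a ring of six atoms at the transition state.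

What would set the height of the barrier? The forecaster reasoned that the methyl group on C3 would enrich the enol ether carbon and ease the step slightly. The aryl group on C1 should conjugate with the developing allene and should stabilize partial charge at that terminus. The chlorine should matter little, since it would sit remote from the reacting bonds. The forecaster expected the propargyl frame to be harder than an allyl one because the linear alkyne would have to bend toward the forming bond. The allene product should also be less stabilized than an alkene. The forecaster concluded with one figure for the barrier from this balance.

What about the shape of the saddle point? The forecaster reasoned that O9-C5 would be stretched there because that polar bond should be weak. C7-C1 should still be long at that point because the alkyne carbon would be approached from the side. From these two lengths the forecaster concluded that the transition state would be central, balanced between the two ends.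

How high is the climb, then? Unless the sentence names something else, read every energy as electronic energy at B3LYP-D3(BJ)/def2-SVP in the gas phase and every barrier as measured from the minimum at the reactant end of the path. A sceptic wants to hear from more than one functional. One answer is a barrier that comes to 29.2 kcal/mol in electronic energy above the minimum at the reactant end of the path at M06-2X/6-311+G(d,p)//B3LYP-D3(BJ)/def2-SVP in the gas phase. Beside it stands a barrier that comes to 29.2 kcal/mol in electronic energy above the minimum at the reactant end of the path at ωB97M-V/def2-TZVP//B3LYP-D3(BJ)/def2-SVP in the gas phase. A third figure is a barrier that comes to 26.5 kcal/mol in electronic energy above the minimum at the reactant end of the path at PBE0-D3(BJ)/def2-SVP//B3LYP-D3(BJ)/def2-SVP in the gas phase. The reference figure is a barrier that comes to 24.6 kcal/mol in electronic energy above the minimum at the reactant end of the path at B3LYP-D3(BJ)/def2-SVP in the gas phase. The blind forecast of 29.0 kcal/mol for the barrier in electronic energy above the minimum at the reactant end of the path at B3LYP-D3(BJ)/def2-SVP in the gas phase proved 4.4 kcal/mol too high.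

Does a surrounding medium change the picture? At B3LYP-D3(BJ)/def2-SVP, in electronic energy, the SMD (solvation model based on density) continuum model of acetonitrile in place of the gas phase moves the barrier, counted from the reactant at its lowest located minimum, by 0.4 kcal/mol: the two values count as about the same. At B3LYP-D3(BJ)/def2-SVP, in electronic energy, the SMD (solvation model based on density) continuum model of toluene in place of the gas phase moves the barrier, counted from the reactant at its lowest located minimum, by 0.4 kcal/mol: the two values count as about the same. And what lies at the far end of the path? The step as a whole comes with a reaction energy that comes to -23.3 kcal/mol in electronic energy between the minima at the two ends of the path at B3LYP-D3(BJ)/def2-SVP in the gas phase.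

Is the located structure a genuine saddle point? It carries a single imaginary frequency of 511i cm-1. Along the path the bonds change in one stage.

Now the lengths, bond by bond. The carbon-oxygen bond starts as O9-C5 at 1.42 Å at the reactant end of the path. The optimised saddle point has O9-C5 at 1.84 Å at the transition state. The forecast of 1.95 Å for O9-C5 proved 0.11 Å too long, which counts as a hit. The new bond finishes as C7-C1 at 1.53 Å at the product end of the path. The saddle point has C7-C1 at 2.23 Å at the transition state. The forecast of 2.30 Å for C7-C1 proved 0.07 Å too long, which counts as a hit. In the motion across the saddle point, C7-C1 makes up 41% of the stretching of the two forming and breaking bonds in the imaginary mode, and O9-C5 makes up 59% of the stretching of the two forming and breaking bonds in the imaginary mode.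

Lengths alone leave open how far each change has run, and that needs the electrons. Charges are IAO charges and bond orders are Wiberg bond orders in the IAO basis. The structure holds a C7-C1 bond order of 0.32 at the transition state and an O9-C5 bond order of 0.49. Elsewhere in the ring stand a C3-O9 bond order of 1.34 and a C5-C8 bond order of 1.40. The remaining two are a C7-C3 bond order of 1.47 and a C8-C1 bond order of 2.33.

What happens to the atoms of the bond being lost? The calculation has O9 with a charge of -0.34 e at the reactant end of the path and O9 with a charge of -0.41 e at the transition state. For its partner it has C5 with a charge of -0.05 e at the reactant end of the path and C5 with a charge of -0.13 e at the transition state.

Where on the way from one end to the other does the saddle point stand? C7-C1 stands at 32% of its change in bond order, and O9-C5 stands at 49% of its change in bond order. The two forming and breaking bonds have made 41% of their change in bond order on average, with a synchronicity of 0.80 at the transition state. The blind forecast that the transition state would be central holds: the saddle point is central.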